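How high is the barrier for this beta-lactam to split into two molecules, and which bonds change on the way?

Look at the groups in the drawing: in `C[N:3]1[C:2](=O)[CH2:9][C@@:1]1(C)c1cccc(C#N)c1>>C[N:3]=[C:2]=O.C[C:1](c1cccc(C#N)c1)=[CH2:9]` a methyl group sits on N3, C2 is a carbonyl carbon, C9 is a methylene carbon, and C1 bears a methyl group and a phenyl ring with a cyano group meta to C1.

As drawn, from left to right, this step is a [2+2] cycloreversion of a beta-lactam to an alkene and an isocyanate.

The reactant has a four-membered ring, closed by N3, C2, C9 and C1, with N3 and C2 as its amide unit. C1 is a quaternary stereocentre: its four neighbours are N3, C9, the methyl carbon and a carbon of the phenyl ring. C9 stands between C2 and C1. Two opposite sides of the ring are the bonds that break. C1-N3 joins the substituted carbon to the amide nitrogen, and C9-C2 joins the methylene carbon to the carbonyl carbon. The two remaining sides of the ring change as well. C9-C1 rises to a double bond; C9 is now the methylene end of the alkene, and C1, no longer a stereocentre, is its other end. N3-C2 rises to a double bond, and C2 now bears two double bonds, one to N3 and one to oxygen, in the isocyanate.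

The two barriers are taken from the reactant at its lowest located minimum; one level serves throughout, B3LYP-D3(BJ)/def2-SVP in the gas phase, for geometries and harmonic frequencies too; in this class one molecule passes through the saddle point. Vibrations keep half a quantum each even at absolute zero: the zero-point energy; its change on the way to the saddle point goes into the barrier. This step's barrier: 46.9 kcal/mol in electronic energy, 44.6 kcal/mol with zero-point energy; the correction is -2.3 kcal/mol. With 46 of the class's steps counted the median correction is -3.3 kcal/mol; four in five range from -3.5 kcal/mol to -2.5 kcal/mol; the step told here lies over that range. On a further step of the class take 3.3 kcal/mol off the electronic barrier and keep a margin of 0.8 kcal/mol: that held in at least four of five counted steps. Checked on this step itself: 43.6 kcal/mol from the rule, 44.6 kcal/mol from the calculation, a distance of 1.0 kcal/mol, outside the margin.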